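The two reactants are `C[C:2]1(C)[O:7][CH:3]=[C:8]1C(=O)C(F)(F)F` and `C[C:2]1(C)[O:7][CH:3]=[C:8]1c1ccco1`, each a four-membered ring with one oxygen atom. In both, two methyl groups sit on C2, a hydrogen sits on C3, O7 links C2 to C3, and C3 and C8 share the ring double bond. The trifluoroacetyl member carries a trifluoroacetyl group on C8, the 2-furyl member a 2-furyl group on the same atom, and nothing else differs. The reaction of the trifluoroacetyl member is drawn as `C[C:2]1(C)[O:7][CH:3]=[C:8]1C(=O)C(F)(F)F>>C[C:2](C)=[C:8](C(=O)C(F)(F)F)[CH:3]=[O:7]`, and the 2-furyl member reacts at the same atoms. O7-C2 breaks. C3-C8 drops to a single bond, C8-C2 rises to a double bond, and O7-C3 rises to a double bond. The products are `C[C:2](C)=[C:8]([CH:3]=[O:7])C(=O)C(F)(F)F` and `C[C:2](C)=[C:8]([CH:3]=[O:7])c1ccco1`, in which the ring of the reactant is open, with an aldehyde group at C3 and the varied group still on C8. The varied group sits next to the breaking bond: C8 is bonded to C2, one end of O7-C2.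

What does the exchange of this group do to the barrier? How far has O7-C2 come at each transition state, and what charge sits at each end of it?

For the energies, unless something else is named, an energy here is an electronic energy at ωB97M-V/def2-TZVP on geometries from B3LYP-D3(BJ)/def2-SVP in the gas phase, and a barrier is counted from the reactant at its lowest located minimum. In the calculation, from the trifluoroacetyl member to the 2-furyl member the barrier in electronic energy above the reactant at its lowest located minimum at ωB97M-V/def2-TZVP//B3LYP-D3(BJ)/def2-SVP in the gas phase goes up by 5.6 kcal/mol, from 22.4 kcal/mol to 28.0 kcal/mol. Beside these two values stands a second pair: the barrier in electronic energy above the reactant at its lowest located minimum at B3LYP-D3(BJ)/def2-SVP in the gas phase for the trifluoroacetyl member, 18.9 kcal/mol, is lower than that for the 2-furyl member, 24.2 kcal/mol.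

For the transition states, charges are IAO charges and bond orders are Wiberg bond orders in the IAO basis, at B3LYP-D3(BJ)/def2-SVP. O7-C2 is the bond to look at in each member, as the one bond that breaks. The share of its change in bond order that O7-C2 has made at the transition state of the trifluoroacetyl member, 64%, is larger than that at the transition state of the 2-furyl member, 58%. Placed on the path as a whole, the transition state of the trifluoroacetyl member is late, and the transition state of the 2-furyl member is central. Where does each step end? For the step from end to end, the reaction energy in electronic energy between the reactant and the product, each at its lowest located minimum at ωB97M-V/def2-TZVP//B3LYP-D3(BJ)/def2-SVP in the gas phase for the trifluoroacetyl member, -10.4 kcal/mol, is higher than that for the 2-furyl member, -16.7 kcal/mol.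

Now the two ends of the breaking bond. At the oxygen end, the trifluoroacetyl member shows a charge of -0.43 e on O7 at the transition state of the trifluoroacetyl member, and the 2-furyl member shows a charge of -0.45 e on O7 at the transition state of the 2-furyl member. At the carbon end, the charge on C2 at the transition state of the 2-furyl member, 0.28 e, is more negative than that at the transition state of the trifluoroacetyl member, 0.32 e.

How does the charge on C2 at the transition state go with the barrier in this pair?

In this pair the lower barrier in electronic energy above the reactant at its lowest located minimum at ωB97M-V/def2-TZVP//B3LYP-D3(BJ)/def2-SVP in the gas phase goes with the more positive charge on C2 at the transition state.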